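The ring of reacting atoms at the saddle point of `COC[N+:8](=[CH2:3])[B-:7](F)(F)[CH2:6]/[CH:1]=[CH:2]/C>>COC[N:8]([CH2:3][C@H:2](C)[CH:1]=[CH2:6])[B:7](F)F` has six members: C2, C3, N8, B7, C6 and C1, taken in that sequence. As drawn, from left to right, this step is a transfer of the allyl group from boron to the imine carbon within the adduct of an allylborane with an imine, over a ring of six, giving an aminoborane. In the left-hand structure, C3 carries a double bond to N8, which bears a positive formal charge and the methoxymethyl group. N8 is joined to B7, which bears a negative formal charge and two fluorines. B7 also holds C6, a methylene carbon joined to C1, and C1 carries a double bond to C2, which bears the methyl group. In the right-hand structure, C2-C3 is a new bond and C6-B7 breaks. C1-C6 rises to a double bond, while C2-C1 and N8-C3 each drop to a single bond. Boron and nitrogen carry no formal charge in the product, and C2 holds four different groups there: hydrogen, the methyl group, C1 and C3.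

The saddle point and the minima on both sides were optimised at B3LYP-D3(BJ)/def2-SVP in gas phase, and at the saddle point the six atoms of the ring lie roughly as in the boat form of cyclohexane. Every other level below is a single point on those geometries. How high does the saddle point stand over the reactant at the level of the geometry? What barrier does each of the other levels give, and how far does each number lie from that first one?

In what follows, energies are given in electronic energy at B3LYP-D3(BJ)/def2-SVP in the gas phase and a barrier is counted from the reactant at its lowest located minimum, unless something else is named. The level of the geometry itself returns a barrier of 9.6 kcal/mol at B3LYP-D3(BJ)/def2-SVP in the gas phase, in electronic energy, above the reactant at its lowest located minimum. Two single points keep the basis set of the geometry. One of them yields a barrier of 12.3 kcal/mol at B3LYP/def2-SVP//B3LYP-D3(BJ)/def2-SVP in the gas phase, in electronic energy, above the reactant at its lowest located minimum. The other yields a barrier of 8.1 kcal/mol at PBE0-D3(BJ)/def2-SVP//B3LYP-D3(BJ)/def2-SVP in the gas phase, in electronic energy, above the reactant at its lowest located minimum. A different basis set comes with a barrier of 11.3 kcal/mol at M06-2X/6-31G(d)//B3LYP-D3(BJ)/def2-SVP in the gas phase, in electronic energy, above the reactant at its lowest located minimum. The last single point, with a functional and a basis set of its own, yields a barrier of 13.2 kcal/mol at ωB97X-D/def2-TZVP//B3LYP-D3(BJ)/def2-SVP in the gas phase, in electronic energy, above the reactant at its lowest located minimum.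

The same levels also place the product against the reactant. The level of the geometry returns a reaction energy of -27.9 kcal/mol at B3LYP-D3(BJ)/def2-SVP in the gas phase, in electronic energy, between the reactant and the product, each at its lowest located minimum. The single points, in the same sequence, begin with a reaction energy of -26.1 kcal/mol at B3LYP/def2-SVP//B3LYP-D3(BJ)/def2-SVP in the gas phase, in electronic energy, between the reactant and the product, each at its lowest located minimum. Next stands a reaction energy of -28.9 kcal/mol at PBE0-D3(BJ)/def2-SVP//B3LYP-D3(BJ)/def2-SVP in the gas phase, in electronic energy, between the reactant and the product, each at its lowest located minimum. Then comes a reaction energy of -30.1 kcal/mol at M06-2X/6-31G(d)//B3LYP-D3(BJ)/def2-SVP in the gas phase, in electronic energy, between the reactant and the product, each at its lowest located minimum. The last is a reaction energy of -30.2 kcal/mol at ωB97X-D/def2-TZVP//B3LYP-D3(BJ)/def2-SVP in the gas phase, in electronic energy, between the reactant and the product, each at its lowest located minimum.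

How far does each barrier lie from the one at the level of the geometry? Taking the levels in the same sequence, in electronic energy in the gas phase, the change from B3LYP-D3(BJ)/def2-SVP to B3LYP/def2-SVP//B3LYP-D3(BJ)/def2-SVP raises the barrier, counted from the reactant at its lowest located minimum, by 2.7 kcal/mol. Next, in electronic energy in the gas phase, the change from B3LYP-D3(BJ)/def2-SVP to PBE0-D3(BJ)/def2-SVP//B3LYP-D3(BJ)/def2-SVP lowers the barrier, counted from the reactant at its lowest located minimum, by 1.5 kcal/mol. Then, in electronic energy in the gas phase, the change from B3LYP-D3(BJ)/def2-SVP to M06-2X/6-31G(d)//B3LYP-D3(BJ)/def2-SVP raises the barrier, counted from the reactant at its lowest located minimum, by 1.7 kcal/mol. Finally, in electronic energy in the gas phase, the change from B3LYP-D3(BJ)/def2-SVP to ωB97X-D/def2-TZVP//B3LYP-D3(BJ)/def2-SVP raises the barrier, counted from the reactant at its lowest located minimum, by 3.6 kcal/mol.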